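For the step `N#C[C:4](=[O:1])[CH2:3][B:2]1OCCCO1>>N#C[C:4]([O:1][B:2]1OCCCO1)=[CH2:3]`, which bonds change, how does the energy run along the path, and how high is the barrier?

C4 carries the cyano group and a double bond to O1, and it is bonded to the methylene carbon C3. C3 carries B2. B2 also carries two oxygen atoms, and these are joined through a chain of three carbons into a ring. Reading the two sides of the step, B2-O1 forms and B2-C3 breaks. C3-C4 rises to a double bond, C4-O1 drops to a single bond, and the cyano group stays on C4. As drawn, from left to right, this step is a 1,3-shift of boron from carbon to oxygen in an alpha-boryl ketone.

From the structures alone, the forecaster reasoned that the lone pair on O1 would attack the empty p orbital on B2. It reasoned that the new boron-oxygen bond would be strong and that this would favour the shift. The ring oxygens should already donate some electron density to B2, and that should raise the barrier slightly. The cyano group on C4 should stabilise the developing enolate character and lower the barrier. The forecaster judged that these effects would fix the height of the barrier. The forecaster reasoned that O1 could begin to coordinate to B2 before B2-C3 had stretched much, since the p orbital on B2 would be empty and accepting. It expected B2-O1 to form ahead of the breaking of B2-C3. It expected a central transition state, roughly midway along the path. The forecaster thought the path would run in one continuous stage with no intermediate plateau.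

Now the calculation. What follows is electronic energy at B3LYP-D3(BJ)/def2-SVP in the gas phase, with each barrier counted from the minimum at the reactant end of the path, wherever nothing else is named. Charges are IAO charges and bond orders are Wiberg bond orders in the IAO basis.

The two bonds to watch are B2-O1 and B2-C3, both at B2. At 25% of the stretch of the path in which the bonds change, the electronic energy at B3LYP-D3(BJ)/def2-SVP in the gas phase is 22.6 kcal/mol above the minimum at the reactant end of the path, with B2-O1 at 1.97 Å (bond order 0.24), B2-C3 at 1.65 Å (0.83).

Where does the transition state lie? The transition state lies at 48% of the stretch of the path in which the bonds change. The blind forecast that the transition state would be central holds: the two forming and breaking bonds have made 48% of their change in bond order at the transition state, on average: by that measure (under 40% early, over 60% late) it is central; where it lies on the way, in per cent of the stretch, is another measure.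

How high does it stand? The calculation gives a 32.0 kcal/mol barrier above the minimum at the reactant end of the path, in electronic energy at ωB97M-V/def2-TZVP//B3LYP-D3(BJ)/def2-SVP in the gas phase. The path itself carries a 32.5 kcal/mol barrier above the minimum at the reactant end of the path, in electronic energy at B3LYP-D3(BJ)/def2-SVP in the gas phase. The blind forecast of 20.0 kcal/mol for the barrier in electronic energy above the minimum at the reactant end of the path at B3LYP-D3(BJ)/def2-SVP in the gas phase was 12.5 kcal/mol too low.

Do B2-O1 and B2-C3 change together or one after the other? B2-O1 has made half of its change by 44% of the stretch of the path in which the bonds change, and B2-C3 has made half of its change by 51% of that stretch. The blind forecast that B2-O1 would change before B2-C3 along the path has the numbers leaning in its favour: they put B2-O1 ahead, though not by enough on every measure for a firm call.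

On the shape of the profile, the forecast that the path would run in one stage holds: the path has a single stage.

Look once more at B2-O1 and B2-C3. At 100% of the stretch of the path in which the bonds change, the electronic energy at B3LYP-D3(BJ)/def2-SVP in the gas phase is 4.8 kcal/mol below the minimum at the reactant end of the path, with B2-O1 at 1.40 Å (bond order 0.93), B2-C3 at 2.62 Å (0.02). At 100% of that stretch the path is not yet at its end: the energy there lies 10.2 kcal/mol above the minimum at the product end of the path. The step has a -15.0 kcal/mol reaction energy between the minima at the two ends of the path, in electronic energy at B3LYP-D3(BJ)/def2-SVP in the gas phase.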